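`C/[N:6]=[C:1](\C)[O:8][c:4]1ccccc1Br`

A bromine sits on the ring carbon next to C4, and a methyl group sits on N6 and another on C1, in the reaction as drawn: `C/[N:6]=[C:1](\C)[O:8][c:4]1ccccc1Br>>C[N:6]([C:1](C)=[O:8])[c:4]1ccccc1Br`. As drawn, from left to right, this step is a Chapman rearrangement. The left side, `C/[N:6]=[C:1](\C)[O:8][c:4]1ccccc1Br`, is an aryl imidate: the oxygen O8 ties the bromophenyl ring to C1, and C1 carries the double bond to N6. The right side, `C[C:1](=[O:8])[N:6](C)[c:4]1ccccc1Br`, is a tertiary amide of acetic acid, with the bromophenyl ring now on N6 and with O8 as the carbonyl oxygen. The two molecules are isomers. The new bond is C4-N6, from the ring carbon to the nitrogen that holds the methyl group. C4-O8 breaks in the same step, and the ring's link to the rest of the molecule is then through nitrogen. C1-N6 drops to a single bond, and O8-C1 rises to a double bond. Neither N6 nor O8 bears a hydrogen on either side, and C4 bears none either. On the right N6 has three carbons on it, C4 among them, where on the left it has two. A reaction energy here is the product side's energy less the reactant side's, taken between the reactant and the product, each at its lowest located minimum; throughout this class one molecule becomes another; geometries, harmonic frequencies and energies are all computed at B3LYP-D3(BJ)/def2-SVP in the gas phase; each species counts as an ideal gas at 1 atm, 298.15 K. In electronic energy the reaction energy is -21.7 kcal/mol, in free energy -20.6 kcal/mol: this step's correction comes to +1.1 kcal/mol. The number of molecules stays the same, so translation and nearly all rotation carry over: the entropy term alone comes to +0.6 kcal/mol; the remaining +0.5 kcal/mol of the correction comes from zero-point energy and thermal enthalpy. Across all classes, over 14,077 computed steps in which one molecule becomes another (none larger than 26 non-hydrogen atoms), the corrections have their median at 0.0 kcal/mol; -1.7 kcal/mol to +2.8 kcal/mol holds four in five; for a step whose class is not counted, that gives: the electronic reaction energy as it stands, margin 2.8 kcal/mol. For the 151 steps counted in this class alone the correction has a median of +1.0 kcal/mol and spans +0.4 kcal/mol to +1.9 kcal/mol in four cases of five; this step's own correction lies inside that range. To estimate the reaction energy in free energy of a further step of this class, add 1.0 kcal/mol to its electronic reaction energy and allow 0.9 kcal/mol (how far that range reaches from its median); it is the correction's spread that the margin measures: how accurate the reaction energy is at this level is another matter. Worked on this step, the rule by the count of molecules keeps -21.7 kcal/mol; computed: -20.6 kcal/mol; 1.1 kcal/mol apart, inside the count's margin of 2.8 kcal/mol. By the class's median, -21.7 kcal/mol plus 1.0 kcal/mol, the estimate for this step is -20.7 kcal/mol: a gap of 0.1 kcal/mol to the computed -20.6 kcal/mol, inside the class's margin of 0.9 kcal/mol; here the class's rule comes nearer.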